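`O=C(C(F)(F)F)[c:4]1[c:11]([O:8][CH2:7][CH:5]=[CH2:9])cc[cH:6][cH:3]1`

A: On the benzene ring of the reactant, C11 carries the ether oxygen O8, and the neighbouring ring carbon C4 carries the trifluoroacetyl group. O8 is joined to the allyl chain through its methylene carbon C7, and the chain runs on through C5 to the terminal carbon C9.

B: So C4 has no hydrogen. How is the step drawn?

A: Drawn out, the step is `O=C(C(F)(F)F)[c:4]1[c:11]([O:8][CH2:7][CH:5]=[CH2:9])cc[cH:6][cH:3]1>>O=C(C(F)(F)F)[C@:4]1([CH2:9][CH:5]=[CH2:7])[C:11](=[O:8])C=C[CH:6]=[CH:3]1`.

B: Which bonds must change?

A: C4-C9 forms and O8-C7 breaks. C11-O8 rises to a double bond, C4-C11 drops to a single bond, C7-C5 rises to a double bond and C5-C9 drops to a single bond. The ring as drawn on the right is a cyclohexadienone, and C4 is a quaternary carbon that bears both the allyl group and the trifluoroacetyl group.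

A: The step drawn here, read from left to right, is a Claisen-type [3,3]-sigmatropic rearrangement of an allyl vinyl or allyl aryl ether, sulfide or amine.

B: What would one expect from the structures alone?

A: The forecaster expected both bond changes in a single pericyclic event, so it expected one stage. It reasoned that the breaking of O8-C7 would run ahead of the formation of C4-C9. The forecaster judged that the product would be high in energy because the substituted C4 could not restore the benzene ring. That costly product should pull the transition state toward the product side, so the forecaster concluded that it would be late. The forecaster thought that the trifluoroacetyl group on C4, the quaternary centre and the loss of the benzene ring should all add to the barrier.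

B: Does the path run in one stage or in more?

A: The blind forecast that the path would run in one stage holds: the path has a single stage.

B: On what footing do the energies and bond orders stand?

A: Unless something else is named, barriers are counted from the minimum at the reactant end of the path and given in electronic energy, in the gas phase, at B3LYP-D3(BJ)/def2-SVP. The bond orders are of Wiberg's kind, in the IAO basis and the charges are IAO charges.

B: What are C4-C9 and O8-C7 like near the start of the stretch?

A: At 4% of the stretch of the path in which the bonds change, the electronic energy at B3LYP-D3(BJ)/def2-SVP in the gas phase is 13.0 kcal/mol above the minimum at the reactant end of the path, with C4-C9 at 2.65 Å (bond order 0.03), O8-C7 at 1.55 Å (0.83).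

B: Where does the transition state lie?

A: The transition state lies at 54% of the stretch of the path in which the bonds change.

B: What are C4-C9 and O8-C7 like there?

A: At 54% of the stretch of the path in which the bonds change, the electronic energy at B3LYP-D3(BJ)/def2-SVP in the gas phase is 33.6 kcal/mol above the minimum at the reactant end of the path, with C4-C9 at 2.22 Å (bond order 0.35), O8-C7 at 2.26 Å (0.21). The blind forecast that the transition state would be late does not hold: the two forming and breaking bonds have made 58% of their change in bond order at the transition state, on average: by that measure (under 40% early, over 60% late) it is central; where it lies on the way, in per cent of the stretch, is another measure.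

B: How high is that saddle point?

A: The calculation finds a barrier that comes to 39.1 kcal/mol in electronic energy above the minimum at the reactant end of the path at ωB97M-V/def2-TZVP//B3LYP-D3(BJ)/def2-SVP in the gas phase. The path itself has a barrier that comes to 33.6 kcal/mol in electronic energy above the minimum at the reactant end of the path at B3LYP-D3(BJ)/def2-SVP in the gas phase. The blind forecast of 35.0 kcal/mol for the barrier in electronic energy above the minimum at the reactant end of the path at B3LYP-D3(BJ)/def2-SVP in the gas phase turned out 1.4 kcal/mol too high, which counts as a hit.

B: Do O8-C7 and C4-C9 change together or one after the other?

A: The blind forecast that O8-C7 would change before C4-C9 along the path holds: along the path C4-C9 lags behind O8-C7. O8-C7 is half changed at 32% of the stretch of the path in which the bonds change, and C4-C9 is half changed at 63% of that stretch.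

B: And C4-C9 and O8-C7 near the close of the stretch?

A: At 99% of the stretch of the path in which the bonds change, the electronic energy at B3LYP-D3(BJ)/def2-SVP in the gas phase is 22.6 kcal/mol above the minimum at the reactant end of the path, with C4-C9 at 1.63 Å (bond order 0.85), O8-C7 at 2.69 Å (0.02). At 99% of that stretch the path is not yet at its end: the energy there lies 7.2 kcal/mol above the minimum at the product end of the path. The step has a reaction energy of 15.4 kcal/mol in electronic energy between the minima at the two ends of the path at B3LYP-D3(BJ)/def2-SVP in the gas phase.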